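Look at what is drawn before you think about any energy. Here is one anion with its step, `FC(F)(F)c1cc[c:9]([C:2](=[O:6])[N-:4][Cl:8])cc1>>FC(F)(F)c1cc[c:9]([N:4]=[C:2]=[O:6])cc1.[Cl-:8]`, and here is the other, `COc1cccc[c:9]1[C:2](=[O:6])[N-:4][Cl:8]>>COc1cccc[c:9]1[N:4]=[C:2]=[O:6].[Cl-:8]`. In both, the carbonyl carbon C2 holds O6, N4 and an aryl ring, the ring being joined through C9. Cl8 sits on N4, and N4 bears the negative charge. What has to happen? C9-N4 forms, C9-C2 breaks and N4-Cl8 breaks, all in the same step, and C2-N4 rises to a double bond. Cl8 leaves as chloride.

What differs between the two? One group on the aryl ring that C2 carries. The 4-(trifluoromethyl)phenyl member has a trifluoromethyl group on the ring carbon opposite C9. The 2-methoxyphenyl member has a methoxy group on a ring carbon next to C9. C9 is itself a reacting atom, the one that moves from C2 to N4.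

What would you expect from these structures alone? The forecaster reasoned that the ring would deliver electron density to a nitrogen shedding chloride. It expected partial positive charge at C9 in the transition state. The forecaster argued that the ortho methoxy group should stabilise that charge. The forecaster expected a para trifluoromethyl group to destabilise it and make the ring a poorer migrating group. The forecaster concluded that the 2-methoxyphenyl member would have the lower barrier, and it guessed a figure for the gap between the two.

Unless something else is named, an energy here is an electronic energy at ωB97M-V/def2-TZVP on geometries from B3LYP-D3(BJ)/ma-def2-SVP (with p functions on hydrogen) in a conductor-like polarizable continuum model of water, and a barrier is counted from the reactant at its lowest located minimum; the geometries were optimised in that medium too. On the direction, the blind forecast that the 2-methoxyphenyl member would have the lower barrier holds: the barrier in electronic energy above the reactant at its lowest located minimum at ωB97M-V/def2-TZVP//B3LYP-D3(BJ)/ma-def2-SVP (with p functions on hydrogen) in a conductor-like polarizable continuum model of water for the 2-methoxyphenyl member, 20.3 kcal/mol, is lower than that for the 4-(trifluoromethyl)phenyl member, 23.6 kcal/mol. The blind forecast of 4.0 kcal/mol for the gap by which the 2-methoxyphenyl member would lie below the other, both barriers taken in electronic energy above the reactant at its lowest located minimum at ωB97M-V/def2-TZVP//B3LYP-D3(BJ)/ma-def2-SVP (with p functions on hydrogen) in a conductor-like polarizable continuum model of water, came out 0.7 kcal/mol too large, which counts as a hit. Set the two members side by side: the barrier in electronic energy above the reactant at its lowest located minimum at ωB97M-V/def2-TZVP//B3LYP-D3(BJ)/ma-def2-SVP (with p functions on hydrogen) in a conductor-like polarizable continuum model of water of the 2-methoxyphenyl member lies 3.3 kcal/mol below that of the 4-(trifluoromethyl)phenyl member.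

Now put the two transition states next to each other and read them bond by bond. The calculation has C9-N4 at 1.94 Å and C9-C2 at 1.62 Å and N4-Cl8 at 2.42 Å at the transition state of the 4-(trifluoromethyl)phenyl member, alongside C9-N4 at 1.95 Å and C9-C2 at 1.58 Å and N4-Cl8 at 2.41 Å at the transition state of the 2-methoxyphenyl member. Take C9-C2, the bond the ring leaves: C9-C2 at the transition state of the 4-(trifluoromethyl)phenyl member, 1.62 Å, is longer than that bond at the transition state of the 2-methoxyphenyl member, 1.58 Å.

What of the other two bonds? The bond orders are of Wiberg's kind, in the IAO basis, at B3LYP-D3(BJ)/ma-def2-SVP (with p functions on hydrogen). The two members are about the same in the C9-N4 distance, the N4-Cl8 distance and the mean share of their change in bond order that the three forming and breaking bonds have made, all at the transition state.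

How do the three bonds rank inside each structure? At the transition state of the 4-(trifluoromethyl)phenyl member, C9-C2 and C9-N4 are about equally far along. At the transition state of the 4-(trifluoromethyl)phenyl member, C9-N4 is less advanced than N4-Cl8, and N4-Cl8 is further along than C9-C2 at the transition state of the 4-(trifluoromethyl)phenyl member. Turn to the other member: N4-Cl8 is further along than C9-N4 at the transition state of the 2-methoxyphenyl member, and at the transition state of the 2-methoxyphenyl member, C9-C2 is less advanced than N4-Cl8.

How evenly do the bonds change? The synchronicity at the transition state of the 4-(trifluoromethyl)phenyl member, 0.73, is larger than that at the transition state of the 2-methoxyphenyl member, 0.67. Where does each step end? The reaction energy in electronic energy between the separate, relaxed molecules of the two sides at ωB97M-V/def2-TZVP//B3LYP-D3(BJ)/ma-def2-SVP (with p functions on hydrogen) in a conductor-like polarizable continuum model of water for the 2-methoxyphenyl member, -41.2 kcal/mol, is lower than that for the 4-(trifluoromethyl)phenyl member, -34.6 kcal/mol. Finally, look again at the two barriers: the barrier in electronic energy above the reactant at its lowest located minimum at B3LYP-D3(BJ)/ma-def2-SVP (with p functions on hydrogen) in a conductor-like polarizable continuum model of water for the 4-(trifluoromethyl)phenyl member, 16.1 kcal/mol, is higher than that for the 2-methoxyphenyl member, 12.1 kcal/mol.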